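`C[S@@:7](=[O:2])[CH2:8][CH2:5]c1ccc(C#N)cc1`

The bonds to be made and broken, H5-O2, H5-C5 and C8-S7, stand in the reaction as drawn: `C[S@@:7](=[O:2])[CH2:8][CH2:5]c1ccc(C#N)cc1>>C[S:7][OH:2].N#Cc1ccc([CH:5]=[CH2:8])cc1`. The step drawn here, read from left to right, is a sulfoxide syn elimination.

What is the reactant? The molecule `C[S@@:7](=[O:2])[CH2:8][CH2:5]c1ccc(C#N)cc1` is a sulfoxide. Its sulfur, S7, carries a methyl group, the oxygen O2 and the carbon C8, and it is drawn as a stereocentre. C8 is a methylene carbon bound to S7 and to C5. C5 is a benzylic carbon: it bears H5, a second hydrogen and a benzene ring, and that ring has a cyano group para to C5.

What comes out? Two molecules do. One is methanesulfenic acid, `C[S:7][OH:2]`: S7 still carries its methyl group and O2, and O2 now carries the former H5. The other is para-cyanostyrene, `[CH2:8]=[CH:5]c1ccc(C#N)cc1`, in which C5 and C8 make up the vinyl group on the ring, and the cyano group stands para to it as before.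

What happens to each bond? H5-O2 forms. H5-C5 breaks. C8-S7 breaks. C5-C8 rises to a double bond, and S7-O2 drops to a single bond. One new bond forms and two bonds break, and the two carbons stay joined.

How are the reacting atoms connected in the reactant? O2 sits on S7, H5 sits on C5, and C8 stands between S7 and C5. Read along the chain, the atoms run O2, S7, C8, C5, H5, five atoms in a row, and the new bond H5-O2 joins the two ends of that row.

What else does the step bear at these atoms? S7 keeps its methyl group. C8 carries two hydrogens and keeps both. C5 keeps its second hydrogen and the ring with the cyano group. The reactant and both products are neutral as drawn.

Where on its path does the saddle point of this step lie? The calculation follows the path from the saddle point down to both ends, with the sulfoxide at one end and the two products at the other. Along that path the bonds H5-O2, H5-C5 and C8-S7 change.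

At B3LYP-D3(BJ)/def2-SVP in the gas phase: electronic energies, counted from the minimum at the reactant end of the path; a bond's progress is the share made of its change in Wiberg bond order between the path's two ends. The barrier comes to 21.1 kcal/mol, the reaction energy to +1.4 kcal/mol. The saddle point in numbers: H5-O2 1.25 Å (bond order 0.44), H5-C5 1.37 Å (bond order 0.43) and C8-S7 2.28 Å (bond order 0.51). There the three forming and breaking bonds have come 49% of their way on the mean; in its class, 65 steps computed alike, the median is 50% and eight of ten lie between 49% and 52%: this step lies at the lower edge of that span, within a point of its end. Cut in two at their median reaction energy, +1.2 kcal/mol, these steps stand so: the half with the lower reaction energies has its saddle points at a median of 50%, the other half at 51%: within a point of each other: in this class the two halves do not part; this step is of the half with the higher reaction energies. The 154 classes computed alike, cut in three by their median reaction energies: in the most downhill third (-108.0 kcal/mol to -35.0 kcal/mol) the classes' saddle points lie at a median of 26%, in the middle third at 39%, in the third at the uphill end (-10.0 kcal/mol to +38.3 kcal/mol) at 51%; this step's class, at +1.2 kcal/mol, is of the last third; for related steps textbooks know this direction, the more downhill the earlier the saddle point, as the Hammond postulate. A next step of this step's class has 2 points to allow for around the class's median: eight of ten or more of its steps keep within that. Oxidised sulfur needs a larger basis than def2-SVP. With the geometries unchanged, a better level, ωB97M-V/def2-TZVP, gives this step a barrier of 31.3 kcal/mol and a reaction energy of +11.0 kcal/mol. At ωB97M-V/def2-TZVP the median reaction energy for this step's class would be about +10 kcal/mol in place of +1.2 kcal/mol.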